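Question: how high is the barrier for allyl transfer from `[CH2:6]=[CH:8][CH2:4][B:7]1OCCO1` to `C[CH:5]=[O:9]`, and what does that figure depend on?

As drawn, B7 sits in a five-membered ring between two oxygen atoms and carries the allyl chain through the methylene carbon C4. C8 is the middle carbon of that chain and C6 its open methylene end. In the aldehyde, C5 bears a methyl group, a hydrogen and the doubly bonded O9. To reach `[CH2:4]=[CH:8][CH2:6][C@@H:5](C)[O:9][B:7]1OCCO1`, C6-C5 forms, B7-O9 forms and C4-B7 breaks. C8-C4 rises to a double bond, C6-C8 drops to a single bond, and O9-C5 drops to a single bond. At the saddle point the reacting atoms form a ring of six atoms, a chair.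

The forecaster reasoned that contact between O9 and the empty orbital on B7 would organise this ring and ease the climb. It thought that the two oxygen atoms on boron should weaken its acidity and slow the step. The small aldehyde was expected to offer scant resistance. For the reaction energy, the forecaster argued that the new boron-oxygen bond should be very strong, so that the step would release energy.

For the energies, what follows is electronic energy at ωB97M-V/def2-TZVP on geometries from B3LYP-D3(BJ)/def2-SVP in the gas phase wherever nothing else is named, with each barrier counted from the separated molecules. The optimised structures yield a barrier in electronic energy above the separated molecules at ωB97M-V/def2-TZVP//B3LYP-D3(BJ)/def2-SVP in the gas phase that comes to 6.9 kcal/mol. On the climb, the blind forecast of 11.0 kcal/mol for the barrier in electronic energy above the separated molecules at ωB97M-V/def2-TZVP//B3LYP-D3(BJ)/def2-SVP in the gas phase came out 4.1 kcal/mol too high. The blind forecast of -30.0 kcal/mol for the reaction energy in electronic energy between the separate, relaxed molecules of the two sides at ωB97M-V/def2-TZVP//B3LYP-D3(BJ)/def2-SVP in the gas phase came out 11.6 kcal/mol too high.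

Now the kind of energy. Next comes a barrier in electronic energy with zero-point energy above the separated molecules at ωB97M-V/def2-TZVP//B3LYP-D3(BJ)/def2-SVP in the gas phase that comes to 9.4 kcal/mol. The thermal step leads to a barrier in enthalpy above the separated molecules at ωB97M-V/def2-TZVP//B3LYP-D3(BJ)/def2-SVP in the gas phase that comes to 7.8 kcal/mol. The free energy of activation is the difference in free energy between the saddle point and the starting molecules, with the thermal and entropy terms of both counted in. Here it appears as a barrier in free energy (harmonic, 1 atm) above the separated molecules at ωB97M-V/def2-TZVP//B3LYP-D3(BJ)/def2-SVP in the gas phase that comes to 25.2 kcal/mol. Treating the low modes differently leaves a barrier in free energy (low modes after Grimme, 1 atm) above the separated molecules at ωB97M-V/def2-TZVP//B3LYP-D3(BJ)/def2-SVP in the gas phase that comes to 24.1 kcal/mol. The other standard state brings a barrier in free energy (harmonic, 1 M) above the separated molecules at ωB97M-V/def2-TZVP//B3LYP-D3(BJ)/def2-SVP in the gas phase that comes to 23.3 kcal/mol.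

Now the level of theory: the barrier in electronic energy above the separated molecules in the gas phase, always with the saddle point and the minima on both sides as optimised at B3LYP-D3(BJ)/def2-SVP, comes to 1.0 kcal/mol at B3LYP-D3(BJ)/def2-SVP, 10.1 kcal/mol at B3LYP/6-31G(d), 7.3 kcal/mol at B3LYP-D3(BJ)/def2-TZVP, 0.3 kcal/mol at M06-2X/6-31G(d) and 6.9 kcal/mol at ωB97M-V/def2-TZVP. As for the medium, going from the gas phase to the SMD (solvation model based on density) continuum model of acetonitrile at B3LYP-D3(BJ)/def2-SVP, in electronic energy, raises the barrier, counted from the separated molecules, by 1.1 kcal/mol. For the second solvent, going from the gas phase to the SMD (solvation model based on density) continuum model of toluene at B3LYP-D3(BJ)/def2-SVP, in electronic energy, moves the barrier, counted from the separated molecules, by 0.9 kcal/mol, which counts as about the same.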